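Settle in and look at this step with me: `C=CC(=O)[C@H]1C[C@H:1]2[CH:4]=[CH:8][C@@H:5]1[N:9]=[N:7]2>>C=CC(=O)[C@H]1C[CH:1]=[CH:4][CH:8]=[CH:5]1.[N:7]#[N:9]`.

The first thing the forecaster thought was that dinitrogen would be an exceptionally stable fragment to shed. And what about the ring left behind? The forecaster reasoned that it would gain a conjugated diene, and it judged the driving force to be large.

Now read the drawing for yourself. C1 and C5 are the bridgeheads, and three bridges of two atoms each join them. One bridge is the azo unit N7-N9, one is the double bond C8-C4, and the third is a saturated pair of carbons. One of those saturated carbons carries the vinyl ketone group. What has to change? Two bonds break, C1-N7 and N9-C5. N7-N9 rises to a triple bond and leaves as dinitrogen. C8-C4 drops to a single bond, while C1-C4 and C5-C8 each rise to a double bond. The product keeps a six-membered carbon ring with its vinyl ketone group still attached.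

The step drawn here, read from left to right, is a retro-Diels-Alder loss of dinitrogen from the bridged adduct of an azine and an alkene or allene.

Where on the path should the saddle point lie? The forecaster argued that such a strongly exothermic fragmentation should have an early transition state. It reasoned that the two carbon-nitrogen bonds should be stretched only modestly at that point, short of full rupture. And how should the bridge get away? The forecaster pictured an allowed pathway with no biradical intermediate. The forecaster concluded with one figure for the barrier and one shared figure for both carbon-nitrogen distances.

Now to the calculation, and to energies, which need a convention: the setting, unless another is named: electronic energy, M06-2X/def2-TZVP//B3LYP-D3(BJ)/def2-SVP, the gas phase, with a barrier measured from the reactant at its lowest located minimum.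

Begin with the two ends of the step, where the calculation gives a reaction energy of -38.9 kcal/mol between the separate, relaxed molecules of the two sides, in electronic energy at M06-2X/def2-TZVP//B3LYP-D3(BJ)/def2-SVP in the gas phase.

And how high is the climb between them? For that climb, the barrier in electronic energy above the reactant at its lowest located minimum in the gas phase, always with the saddle point and the minima on both sides as optimised at B3LYP-D3(BJ)/def2-SVP, comes to 6.4 kcal/mol at B3LYP-D3(BJ)/def2-SVP, 6.0 kcal/mol at B3LYP-D3(BJ)/6-31G(d), 9.0 kcal/mol at M06-2X/6-311+G(d,p), 10.1 kcal/mol at ωB97X-D/def2-TZVP and 8.9 kcal/mol at M06-2X/def2-TZVP.

The blind forecast of 18.0 kcal/mol for the barrier in electronic energy above the reactant at its lowest located minimum at M06-2X/def2-TZVP//B3LYP-D3(BJ)/def2-SVP in the gas phase proved 9.1 kcal/mol too high.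

How much does a surrounding continuum matter? Take the polar case: the barrier, counted from the reactant at its lowest located minimum, rises by 2.2 kcal/mol on the way from the gas phase into the SMD (solvation model based on density) continuum model of acetonitrile, at B3LYP-D3(BJ)/def2-SVP, in electronic energy.

Now take the other medium: the barrier, counted from the reactant at its lowest located minimum, rises by 1.1 kcal/mol on the way from the gas phase into the SMD (solvation model based on density) continuum model of toluene, at B3LYP-D3(BJ)/def2-SVP, in electronic energy.

Next, look at the saddle point itself. The optimised structure has a single imaginary frequency of 505i cm-1, and the path has a single stage.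

Which bond carries the motion? Here of the stretching of the two breaking bonds in the imaginary mode, C1-N7 makes up 51%, and of the stretching of the two breaking bonds in the imaginary mode, N9-C5 makes up 49%.

Follow one breaking bond along the path: you start with C1-N7 at 1.52 Å at the reactant end of the path and arrive at C1-N7 at 1.80 Å at the transition state.

The forecast of 2.10 Å for C1-N7 proved 0.30 Å too long.

Now its partner: you start with N9-C5 at 1.52 Å at the reactant end of the path and arrive at N9-C5 at 1.83 Å at the transition state.

The forecast of 2.10 Å for N9-C5 proved 0.27 Å too long.

Put the two side by side: C1-N7 at the transition state, 1.80 Å, and N9-C5, 1.83 Å, are about the same.

Lengths are only part of what you want, and the next quantities need a definition: the bond orders are of Wiberg's kind, in the IAO basis and the charges are IAO charges, at B3LYP-D3(BJ)/def2-SVP.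

How do the breaking bonds read in those terms? The saddle point carries a bond order of 0.60 for C1-N7 at the transition state and a bond order of 0.59 for N9-C5.

Read as a pair, the bond order of C1-N7 at the transition state, 0.60, and that of N9-C5, 0.59, are about the same.

And the departing nitrogen unit? You find a bond order of 2.32 for N7-N9 at the transition state.

The ring bonds complete the view, with a bond order of 1.23 for C1-C4, a bond order of 1.24 for C5-C8 and a bond order of 1.60 for C8-C4.

Do the charges on the reacting atoms shift along the way? For one nitrogen you read a charge of -0.10 e on N7 at the reactant end of the path and then a charge of -0.08 e on N7 at the transition state.

For one bridgehead carbon you read a charge of -0.05 e on C5 at the reactant end of the path and then a charge of -0.08 e on C5 at the transition state.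

So how far has the step come at its saddle point? Bond by bond, C1-N7 has covered 35% of the way to its product bond order, and N9-C5 has covered 37% of the way to its product bond order.

Over the pair, the two breaking bonds have made 36% of their change in bond order on average.

Compare the two directly: at the transition state, N9-C5 and C1-N7 are about equally far along, and along the path N9-C5 and C1-N7 change together.

The blind forecast that the transition state would be early holds: this is an early transition state.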